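`COC(OC)[C:3]1=[C:8](Cl)[CH2:4][S:2](=O)(=O)[CH2:7]1`

Which bonds change in this ring when it gives up its sulfur, and how high is the barrier for that step? Start with what stands at the labelled atoms as drawn: C3 carries a carbon bearing two methoxy groups and one hydrogen, and C8 carries a chlorine, in `COC(OC)[C:3]1=[C:8](Cl)[CH2:4][S:2](=O)(=O)[CH2:7]1>>COC(OC)[C:3]([C:8](Cl)=[CH2:4])=[CH2:7].O=[S:2]=O`. The step drawn here, read from left to right, is a cheletropic loss of sulfur dioxide from a 3-sulfolene to a diene.

Now take the reactant piece by piece. It is a single five-membered ring of four carbons and one sulfur. C3 and C8 are joined by the double bond of that ring, and the two substituents just named stand on its two ends, outside the ring. C3 is bonded on its other ring side to the methylene C7, and C8 to the methylene C4. C4 and C7 bear two hydrogens each and no other substituent, and both are bonded to S2. S2 carries two oxygens, each drawn with a double bond. The two ends of the ring's double bond carry different groups, and C4 and C7 are therefore distinct atoms.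

Two bonds break in this step: C4-S2 and C7-S2. S2 leaves with its two oxygens as sulfur dioxide, a separate small molecule. No pair of atoms gains a bond that was absent in the reactant; the changes among the carbons are changes of order. C4-C8 rises to a double bond, C3-C7 rises to a double bond, and C8-C3 drops to a single bond. The carbon product is open-chained, and its two new double bonds end in the methylene carbons C4 and C7.

Geometries from B3LYP-D3(BJ)/def2-SVP; on them electronic energies in the gas phase, barriers from the reactant at its lowest located minimum. +13.0 kcal/mol: by so much this step's barrier moves from B3LYP-D3(BJ)/def2-SVP, 22.4 kcal/mol, to ωB97M-V/def2-TZVP, 35.4 kcal/mol. In its class, 477 steps computed alike, the same change comes to +14.2 kcal/mol in the median and to between +13.2 kcal/mol and +15.4 kcal/mol in eight of ten: this step lies under the lower end of that span. What to allow for on a next step of this class computed alike: 1.2 kcal/mol around the barrier at B3LYP-D3(BJ)/def2-SVP with the class's median added, as in eight of ten or more of these steps. This step's own sum, 36.6 kcal/mol, misses its barrier at ωB97M-V/def2-TZVP by 1.2 kcal/mol: within the allowance.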